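`[CH2:8]=[CH2:2].C[O:9]/[C:3](=N/O)[NH2:7]`

Two bonds have to be made, C8-H7 and C2-O9, and two have to be broken, H7-N7 and O9-C3. The partners are ethene, `[CH2:8]=[CH2:2]`, and `C[O:9]/[C:3](=N/O)[NH2:7]`, in which C3 carries the methoxy oxygen O9, the amino nitrogen N7 with its hydrogen H7, and the nitrogen of the oxime group. The products are `C[O:9][CH2:2][CH3:8]` and `ON=[C:3]=[NH:7]`. In the drawn structures C2-C8 drops to a single bond and N7-C3 rises to a double bond. Reading the atoms round, H7 passes from N7 to C8, C8 is joined to C2, C2 takes up O9, O9 leaves C3, and C3 is joined to N7. At the saddle point the reacting atoms form a ring of six atoms. The saddle point and the minima on both sides were optimised at B3LYP-D3(BJ)/def2-SVP in the gas phase; each of the other levels is a single point on those geometries.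

How high is the barrier of this step, and what does each of the other levels give for it? What do the products cost against the reactants? As a convention, energies are given in electronic energy at B3LYP-D3(BJ)/def2-SVP in the gas phase, unless something else is named, and a barrier is counted from the separated molecules.

For the barrier, with the saddle point and the minima on both sides kept as optimised at B3LYP-D3(BJ)/def2-SVP, the barrier in electronic energy above the separated molecules in the gas phase comes to 59.4 kcal/mol at B3LYP-D3(BJ)/def2-SVP, 65.4 kcal/mol at B3LYP/def2-SVP and 66.6 kcal/mol at M06-2X/def2-TZVP.

The reaction energies come next. The geometry's own level yields a reaction energy in electronic energy between the separate, relaxed molecules of the two sides at B3LYP-D3(BJ)/def2-SVP in the gas phase that comes to 16.9 kcal/mol. The same functional taken as a single point leads to a reaction energy in electronic energy between the separate, relaxed molecules of the two sides at B3LYP/def2-SVP//B3LYP-D3(BJ)/def2-SVP in the gas phase that comes to 16.0 kcal/mol. The third level returns a reaction energy in electronic energy between the separate, relaxed molecules of the two sides at M06-2X/def2-TZVP//B3LYP-D3(BJ)/def2-SVP in the gas phase that comes to 18.8 kcal/mol.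

The shifts of the barrier against the geometry's own level remain. As for the dispersion term, at B3LYP-D3(BJ)/def2-SVP, in electronic energy, the D3(BJ) dispersion term lowers the barrier, counted from the separated molecules, by 6.0 kcal/mol. For the third level, going from B3LYP-D3(BJ)/def2-SVP to M06-2X/def2-TZVP//B3LYP-D3(BJ)/def2-SVP, in electronic energy in the gas phase, raises the barrier, counted from the separated molecules, by 7.2 kcal/mol.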